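`O=c1o[cH:8][c:7](-c2ccccc2)[cH:4][cH:3]1.FC(F)(F)[C:5]#[CH:2]>>O=C1O[C@@H:8]2[C:7](c3ccccc3)=[CH:4][C@H:3]1[CH:2]=[C:5]2C(F)(F)F`

`O=c1o[cH:8][c:7](-c2ccccc2)[cH:4][cH:3]1.[CH:2]#[CH:5]>>O=C1O[C@H:8]2[C:7](c3ccccc3)=[CH:4][C@@H:3]1[CH:2]=[CH:5]2`

Taken from left to right as drawn, the one reaction is a Diels-Alder reaction of a 2-pyrone with an alkyne and so is the other.

Same in both: the left-hand side holds one pyrone, a six-membered ring with a ring oxygen and a carbonyl carbon beside it. Going round from the carbonyl carbon to the ring oxygen, the ring atoms are C3, C4, C7 and C8, and a phenyl group sits on C7. Its partner is an alkyne, with C2 and C5 joined by a triple bond and a hydrogen on C2. The right-hand side is one bicyclic lactone in each case.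

Two bonds form, C3-C2 and C8-C5, and the drawing shows no bond broken outright. The ester unit, part of the pyrone ring on the left, now links C3 and C8. C3-C4 drops to a single bond, and so does C7-C8, while C4-C7 rises to a double bond. C2-C5, triple on the left, is drawn double on the right.

The one changed group sits on C5: the trifluoromethyl member has a trifluoromethyl group there, the hydrogen member a hydrogen. That puts the group directly on an atom whose bonds change, on both sides. On the left, C5 is an alkyne carbon; on the right, it is bonded to C8 and C2 and still carries the group.

Structures are not part of the comparison: reactants and products are those of B3LYP-D3(BJ)/def2-SVP, and so are the harmonic frequencies; lower means more negative or less positive, and a lower member is named only where the two differ by more than 1.0 kcal/mol; one definition serves both members: right-hand side less left-hand side, taken between the separate, relaxed molecules of the two sides; neither the level nor the medium changes: each number is a reaction energy at B3LYP-D3(BJ)/def2-SVP in the gas phase; in the zero-point-corrected energy each molecule's electronic energy is raised by the zero-point energy of its harmonic vibrations. The trifluoromethyl member's reaction energy in electronic energy amounts to -46.6 kcal/mol, the hydrogen member's to -40.3 kcal/mol; the trifluoromethyl member's reaction energy is the lower of the two, by 6.3 kcal/mol. The trifluoromethyl member has a reaction energy of -42.3 kcal/mol in the zero-point-corrected energy, the hydrogen member one of -35.3 kcal/mol: the trifluoromethyl member is lower in reaction energy by 7.0 kcal/mol. The hydrogen member's reaction energy less the trifluoromethyl member's equals the energy of an exchange on paper, in which the hydrogen member's reaction runs forwards and the trifluoromethyl member's backwards. The shifts from electronic energy to the zero-point-corrected energy are +4.3 kcal/mol (the trifluoromethyl member) and +5.0 kcal/mol (the hydrogen member); the difference reads +6.3 kcal/mol in electronic energy and +7.0 kcal/mol in the zero-point-corrected energy and so changes by 0.7 kcal/mol. For 533 pairs from 315 reactions of the class, by size, reaction energies shift by 4.2 kcal/mol in the median and differences change by 0.2 kcal/mol; eight in ten differences change by no more than 0.6 kcal/mol; of 414 pairs with a lower member in electronic energy, that member is still the lower in the zero-point-corrected energy in 393, the other one in none, and the call is too close in 21; this pair was itself counted. If the pair is a new one of this class, the difference in electronic energy is kept as the estimate in the zero-point-corrected energy, with 0.6 kcal/mol either way covering eight cases out of ten; of the 414 ranked pairs the ranking survives in 393; one reaction energy alone shifts by 4.2 kcal/mol in the median, at least double the 0.2 kcal/mol of a difference; the counts compare one setting with the other and give no verdict on the harmonic treatment. This pair: a change of 0.7 kcal/mol in the difference, outside the 0.6 kcal/mol that covers eight pairs in ten; the trifluoromethyl member stays the lower member, in electronic energy and in the zero-point-corrected energy.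

How often such an estimate holds was counted on some computed cases of the class; for further cases it may hold less often.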